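Picture yourself with nothing but the structures on the board: `CC(C)C[C:9](=[O:6])[N:1](C)[SiH:2](C)C>>CC(C)C/[C:9]([O:6][SiH:2](C)C)=[N:1]\C`. The forecaster thought first of O6 as the natural acceptor for silicon. It reasoned that silicon is strongly drawn to oxygen, and that the lone pair of O6 would point toward Si2. It also judged the amide nitrogen a weak partner for silicon. You have the same drawing in front of you, so follow along.

The step drawn here, read from left to right, is a 1,3-shift of a silyl group from nitrogen to oxygen.

What can you read off the drawing? Si2 carries a hydrogen and two methyl groups. N1 carries a methyl group and is joined to C9, and C9 bears O6 and the isobutyl chain. The bond Si2-N1 breaks and Si2-O6 forms, while N1-C9 rises to a double bond and C9-O6 drops to a single bond.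

How would the silyl group get across? The forecaster pictured a ring of Si2, N1, C9 and O6 with silicon five-coordinate and bonded partially to both N1 and O6. The two methyl groups and the hydrogen should splay into a trigonal arrangement. The forecaster reasoned that this ring and the distortion of the amide unit would set the barrier. It thought the small groups on silicon would stay out of the way.

And the lengths? The forecaster expected silicon to sit roughly midway between N1 and O6 with both bonds stretched. It argued that the silicon-nitrogen bond is intrinsically the longer of the two, so Si2-N1 should stay the longer one at the transition state and Si2-O6 the shorter. And the look of the transition state? The forecaster expected the two ends of the step to lie close in energy, so the transition state should be essentially central.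

Now turn to the calculation, one item at a time. Energies are given in enthalpy at PBE0-D3(BJ)/def2-SVP//B3LYP-D3(BJ)/def2-SVP in the gas phase, unless something else is named, and a barrier is counted from the minimum at the reactant end of the path. How high is the climb? The computed answer is a 13.4 kcal/mol barrier in enthalpy above the minimum at the reactant end of the path at PBE0-D3(BJ)/def2-SVP//B3LYP-D3(BJ)/def2-SVP in the gas phase. The blind forecast of 23.0 kcal/mol for the barrier in enthalpy above the minimum at the reactant end of the path at PBE0-D3(BJ)/def2-SVP//B3LYP-D3(BJ)/def2-SVP in the gas phase came out 9.6 kcal/mol too high.

Take the bond that breaks. The optimised structure has Si2-N1 at 1.81 Å at the reactant end of the path, and next comes Si2-N1 at 2.06 Å at the transition state. The forecast of 2.05 Å for Si2-N1 came out 0.01 Å too short, which counts as a hit. Over on the oxygen side, you find Si2-O6 at 1.94 Å. The forecast of 1.95 Å for Si2-O6 came out 0.01 Å too long, which counts as a hit. And at the other end of the path? There you meet Si2-O6 at 1.72 Å at the product end of the path.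

Next come bond orders and charges. By bond order is meant the Wiberg bond order in the IAO basis, by charge the IAO charge, at B3LYP-D3(BJ)/def2-SVP. Around Si2 the calculation finds Si2-O6 with a bond order of 0.44 at the transition state and Si2-N1 with a bond order of 0.44. Around C9 you see N1-C9 with a bond order of 1.56 and C9-O6 with a bond order of 1.27. What do the atoms carry? You can set a charge of 1.05 e on Si2 at the reactant end of the path beside a charge of 1.08 e on Si2 at the transition state. Nitrogen offers a charge of -0.43 e on N1 at the reactant end of the path beside a charge of -0.34 e on N1 at the transition state. Oxygen offers a charge of -0.51 e on O6 at the reactant end of the path beside a charge of -0.55 e on O6 at the transition state.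

How far have the bonds come? Si2-O6 has covered 60% of the way to its product bond order, and Si2-N1 has covered 46% of the way to its product bond order. The two forming and breaking bonds have made 53% of their change in bond order on average. Beside that stands a synchronicity of 0.87 at the transition state. The path runs in one stage. And what kind of transition state is this? The blind forecast that the transition state would be central holds: this is a central transition state.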